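Student: If I put a hydroxymethyl group on the far alkyne carbon, what happens to the barrier for losing water from the carbinol carbon?

Start with the structures as drawn. In `OC[C:3]#[C:9][CH2:6][OH:4]` the carbon C6 carries both the hydroxyl oxygen O4 and the hydrogen H6, and it is joined to C9, which is triply bonded to C3. The whole step is `OC[C:3]#[C:9][CH2:6][OH:4]>>OC[C-:3]=[C:9]=[CH+:6].[OH2:4]`. O4-C6 breaks, C6-H6 breaks, and O4-H6 forms, and the three reacting atoms make a ring of three atoms at the transition state, with water leaving from a single carbon. The one change sits on C3. In `OC[C:3]#[C:9][CH2:6][OH:4]` that carbon bears a hydroxymethyl group, in `[CH:3]#[C:9][CH2:6][OH:4]` a hydrogen. C3 itself is two atoms away from C6, with C9 between them, and takes part in none of the three bonds named above.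

From the structures alone, a forecaster expected positive character to build on C6 and negative character to be pushed out to C3. The forecaster reasoned that the hydroxymethyl group would pull electron density from C3 through its single bonds, and that this would help to hold the negative charge there. It reasoned also that the group would feed a little density toward C6 through the linear pi system. Both effects should ease the elimination, and the forecaster thought them weak because the group is attached to the carbon farthest from the breaking bonds.

Now the energies need a convention: what follows is electronic energy at ωB97M-V/def2-TZVP on geometries from B3LYP-D3(BJ)/def2-SVP in the gas phase wherever nothing else is named, with each barrier counted from the minimum at the reactant end of the path. For the two barriers, the calculation finds that the barrier in electronic energy above the minimum at the reactant end of the path at ωB97M-V/def2-TZVP//B3LYP-D3(BJ)/def2-SVP in the gas phase of the hydroxymethyl member lies 1.5 kcal/mol below that of the hydrogen member. On the direction, the blind forecast that the hydroxymethyl member would have the lower barrier holds: the barrier in electronic energy above the minimum at the reactant end of the path at ωB97M-V/def2-TZVP//B3LYP-D3(BJ)/def2-SVP in the gas phase for the hydroxymethyl member, 77.0 kcal/mol, is lower than that for the hydrogen member, 78.5 kcal/mol. On the size of the difference, the blind forecast of 1.5 kcal/mol for the gap by which the hydroxymethyl member would lie below the other, both barriers taken in electronic energy above the minimum at the reactant end of the path at ωB97M-V/def2-TZVP//B3LYP-D3(BJ)/def2-SVP in the gas phase, came out exactly right, which counts as a hit.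

Next, the two transition states. A word on terms: charges are IAO charges and bond orders are Wiberg bond orders in the IAO basis, at B3LYP-D3(BJ)/def2-SVP. O4-C6 is a natural bond to ask about. The calculation finds that at the transition state of the hydrogen member, O4-C6 is further along than O4-H6. For the other compound, O4-H6 and O4-C6 are about equally far along at the transition state of the hydroxymethyl member, and at the transition state of the hydroxymethyl member, C6-H6 and O4-H6 are about equally far along. The evenness of the changes is given as a synchronicity of 0.97 at the transition state of the hydroxymethyl member and a synchronicity of 0.92 at the transition state of the hydrogen member. Over the three bonds, the calculation finds that the mean share of their change in bond order that the three forming and breaking bonds have made at the transition state of the hydroxymethyl member, 56%, is smaller than that at the transition state of the hydrogen member, 64%. As for position on the path, the transition state of the hydroxymethyl member is central, while the transition state of the hydrogen member is late. For the charges, the two members are about the same in the charge on C6, the charge on H6 and the charge on O4, all at the transition state. Finally, where the step ends: the calculation finds that the reaction energy in electronic energy between the minima at the two ends of the path at ωB97M-V/def2-TZVP//B3LYP-D3(BJ)/def2-SVP in the gas phase for the hydroxymethyl member, 69.9 kcal/mol, is lower than that for the hydrogen member, 72.0 kcal/mol.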